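`CC(=O)/[CH:8]=[N+:5](\C)[CH2-:1].N#C/[CH:9]=[CH:7]/C#N`

An acetyl group sits on C8, a methyl group on N5 and a cyano group on each of C7 and C9 in the step `CC(=O)/[CH:8]=[N+:5](\C)[CH2-:1].N#C/[CH:9]=[CH:7]/C#N>>CC(=O)[C@@H:8]1[N:5](C)[CH2:1][C@H:7](C#N)[C@H:9]1C#N`. The step drawn here, read from left to right, is a 1,3-dipolar cycloaddition of an azomethine ylide to an alkene. The azomethine ylide is drawn as a chain of three atoms with N5 in the middle. N5 carries the formal positive charge and is joined by a double bond to C8 and by a single bond to C1. C1 is a methylene end that carries the formal negative charge. C8 bears one hydrogen beside the acetyl group, and the carbonyl carbon of that group is bonded directly to C8. In the alkene, C9 and C7 are joined by a double bond, each bears one hydrogen and one cyano group, and the two cyano groups stand trans across that double bond as drawn. The two alkene carbons carry the same pair of substituents, so the alkene is symmetric as drawn. Two bonds must form, and each joins an end of the ylide to an alkene carbon: C8 bonds to C9 in the new bond C8-C9, and C1 bonds to C7 in the new bond C1-C7. The C9-C7 double bond drops to a single bond, and so does the N5-C8 double bond. The acetyl and cyano groups pass through the step unchanged, and no atom leaves either molecule. The product has a new five-membered ring made of N5, C1, C7, C9 and C8. In that ring N5 bears the methyl group and no formal charge, C1 bears two hydrogens, C8 bears the acetyl group and one hydrogen, and C7 and C9 each bear one cyano group and one hydrogen. The geometries come from B3LYP-D3(BJ)/def2-SVP; the barriers, electronic energies in the gas phase, count from the complex of the two partners. A complex of the two molecules lies 9.4 kcal/mol below them at M06-2X/def2-TZVP, and the saddle point 8.2 kcal/mol below them: counted from the separated molecules the barrier would be negative, so the barriers here count from the complex. This step's barrier is 1.2 kcal/mol at M06-2X/def2-TZVP and 1.2 kcal/mol at ωB97M-V/def2-TZVP: it moves by 0.0 kcal/mol. Eight of ten of the 308 steps of its class computed alike show a move between -0.6 kcal/mol and +0.2 kcal/mol, with a median of -0.3 kcal/mol: this step lies inside that span. The class's median move, -0.3 kcal/mol, is small: what counts on a next step of this class computed alike is the allowance: the barrier at M06-2X/def2-TZVP with the median added came within 0.5 kcal/mol of the barrier at ωB97M-V/def2-TZVP in eight of ten or more of these steps. For this step the sum is 0.9 kcal/mol and the barrier at ωB97M-V/def2-TZVP 1.2 kcal/mol: 0.3 kcal/mol apart, within the allowance; with nothing added the two barriers lie 0.0 kcal/mol apart; this step is one of the 308 steps counted.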